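`O=[C:9]=[CH:4]Br.COC(C[CH:7]=[O:3])OC`

In both reactions the aldehyde `COC(C[CH:7]=[O:3])OC` meets a ketene. The acetal carbon, joined to C7 through a methylene group, takes part in no bond change in either reaction. The aldehyde offers its carbonyl carbon C7 and its carbonyl oxygen O3, and the ketene offers its two carbons, C4 and C9. Two new bonds form, C4-C7 and C9-O3. C4-C9 drops to a single bond, and C7-O3 drops to a single bond. Both drawn products carry a ring of four atoms, a lactone.

The one difference sits on C4: the ketene is `O=[C:9]=[CH:4]Br` in the bromo member and `C[CH:4]=[C:9]=O` in the methyl member. The group stands directly on an atom that gains a bond, and next to C9, which gains one too. How high is the barrier with each group? At the transition state, how long is each new bond, and what charge sits on the reacting atoms?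

For the energies, unless something else is named, an energy here is an electronic energy at ωB97M-V/def2-TZVP on geometries from B3LYP-D3(BJ)/def2-SVP in the gas phase, and a barrier is counted from the separated molecules. In the calculation, going from the bromo member to the methyl member raises the barrier in electronic energy above the separated molecules at ωB97M-V/def2-TZVP//B3LYP-D3(BJ)/def2-SVP in the gas phase by 6.9 kcal/mol, from 16.3 kcal/mol to 23.2 kcal/mol.

Turning to the saddle point of each member, charges are IAO charges and bond orders are Wiberg bond orders in the IAO basis, at B3LYP-D3(BJ)/def2-SVP. The group is attached at C4. The bond to ask about next is C4-C7, the one formed at that carbon. In the optimised structures, C4-C7 at the transition state of the methyl member, 2.44 Å, is longer than that bond at the transition state of the bromo member, 2.33 Å. The other new bond is C9-O3, at the neighbouring ketene carbon. Here C9-O3 at the transition state of the methyl member, 1.66 Å, is shorter than that bond at the transition state of the bromo member, 1.75 Å.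

What charge does the carbon bearing the group carry? On this atom, the charge on C4 at the transition state of the bromo member, -0.40 e, is more negative than that at the transition state of the methyl member, -0.30 e. At the aldehyde oxygen, the charge on O3 at the transition state of the bromo member, -0.37 e, is more negative than that at the transition state of the methyl member, -0.33 e. At the two remaining reacting carbons, the two members are about the same in the charge on C9 and the charge on C7, all at the transition state.

Where on the path does each saddle point lie? Here the transition state of the bromo member is early, and the transition state of the methyl member is central. At the end of the step, with the ring closed, the reaction energy in electronic energy between the separate, relaxed molecules of the two sides at ωB97M-V/def2-TZVP//B3LYP-D3(BJ)/def2-SVP in the gas phase for the bromo member, -38.6 kcal/mol, is lower than that for the methyl member, -36.5 kcal/mol.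

Which distance at the transition state goes with the barrier in this pair?

In this pair the lower barrier in electronic energy above the separated molecules at ωB97M-V/def2-TZVP//B3LYP-D3(BJ)/def2-SVP in the gas phase goes with the longer C9-O3 distance at the transition state.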